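On the board stands `CS(=O)(=O)[C:1]([CH:5]=[CH2:9])=[CH2:7].c1coc(C[CH:6]=[O:3])n1>>CS(=O)(=O)[C:1]1=[CH:5][CH2:9][O:3][C@@H:6](Cc2ncco2)[CH2:7]1`. We read the left side atom by atom. C1 carries the methylsulfonyl group, and two carbons sit next to it: C7, a methylene end joined to C1 by a double bond, and C5, which bears the methylene end C9 through a second double bond. The sulfur group therefore stands on an inner carbon of the chain C7, C1, C5, C9, and the two termini, C7 and C9, carry only hydrogens. In the partner, C6 is the aldehyde carbon, doubly bonded to O3, and it carries one hydrogen and a methylene group that links it to the oxazole ring.

The step drawn here, read from left to right, is a hetero-Diels-Alder reaction of a diene with a heterodienophile.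

From the drawing, two bonds form: C7-C6 and C9-O3. C1-C5 rises to a double bond, while C7-C1, C5-C9 and C6-O3 each drop to a single bond. The new bonds join C7 to C6 and C9 to O3, so a ring of six atoms closes in the product, with the sulfonyl group on C1 and the methylene group of the oxazole on C6.

The saddle point and the minima on both sides were optimised at B3LYP-D3(BJ)/def2-SVP. At that saddle point the reacting atoms form a ring of six atoms, exo. Every other level we use here is a single point on those geometries. What does going from the geometry's own level to each of the others do to the barrier? How high does the barrier stand at each of them? And what becomes of the reaction energy?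

The setting, unless another is named: electronic energy, B3LYP-D3(BJ)/def2-SVP, the gas phase, with a barrier measured from the separated molecules.

We take the shifts before the barriers, beginning with the level that keeps the name of the functional. With B3LYP-D3(BJ)/def2-SVP as the reference, B3LYP/6-31G(d)//B3LYP-D3(BJ)/def2-SVP gives a barrier, counted from the separated molecules, that is 8.0 kcal/mol higher, in electronic energy in the gas phase (this shift includes the effect of dropping the dispersion correction). Now a level with another functional and another basis set: with B3LYP-D3(BJ)/def2-SVP as the reference, ωB97M-V/def2-TZVP//B3LYP-D3(BJ)/def2-SVP gives a barrier, counted from the separated molecules, that is 6.9 kcal/mol higher, in electronic energy in the gas phase. The remaining level keeps that basis set and changes the functional once again: with B3LYP-D3(BJ)/def2-SVP as the reference, ωB97X-D/def2-TZVP//B3LYP-D3(BJ)/def2-SVP gives a barrier, counted from the separated molecules, that is 7.9 kcal/mol higher, in electronic energy in the gas phase.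

Then we write up the barriers themselves, in the same order of levels, with the geometry's own level at the head: with the saddle point and the minima on both sides kept as optimised at B3LYP-D3(BJ)/def2-SVP, the barrier in electronic energy above the separated molecules in the gas phase comes to 14.9 kcal/mol at B3LYP-D3(BJ)/def2-SVP, 22.9 kcal/mol at B3LYP/6-31G(d), 21.8 kcal/mol at ωB97M-V/def2-TZVP and 22.8 kcal/mol at ωB97X-D/def2-TZVP.

Now we turn to the product side of the step. For the geometry's own level, the calculation has a reaction energy of -33.6 kcal/mol at B3LYP-D3(BJ)/def2-SVP in the gas phase, in electronic energy, between the separate, relaxed molecules of the two sides. Next on the board comes a reaction energy of -25.8 kcal/mol at B3LYP/6-31G(d)//B3LYP-D3(BJ)/def2-SVP in the gas phase, in electronic energy, between the separate, relaxed molecules of the two sides. Beside it we write a reaction energy of -33.4 kcal/mol at ωB97M-V/def2-TZVP//B3LYP-D3(BJ)/def2-SVP in the gas phase, in electronic energy, between the separate, relaxed molecules of the two sides. The final entry is a reaction energy of -33.0 kcal/mol at ωB97X-D/def2-TZVP//B3LYP-D3(BJ)/def2-SVP in the gas phase, in electronic energy, between the separate, relaxed molecules of the two sides.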